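`C/[N:9]=[C:6](\c1ccc(Br)cc1)[O:4][c:1]1ccccc1`

The bonds to look for are C1-N9, to be made, and C1-O4, to be broken: `C/[N:9]=[C:6](\c1ccc(Br)cc1)[O:4][c:1]1ccccc1>>C[N:9]([C:6](c1ccc(Br)cc1)=[O:4])[c:1]1ccccc1`. As drawn, from left to right, this step is a Chapman rearrangement.

On the left stands an aryl imidate with no formal charge anywhere. Its central carbon, C6, holds three partners: N9 through a double bond, O4 through a single bond, and a benzene ring that carries a bromine atom opposite the point of attachment. N9 has one further partner, a methyl group. O4 is bound to two carbons, C6 and C1, and C1 belongs to a phenyl ring with no substituent of its own.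

On the right stands an amide, an isomer of the left-hand molecule, also uncharged. There C6 holds O4 through a double bond, N9 through a single bond, and the same bromine-bearing ring. O4 has C6 as its one partner. N9 has three carbon partners: C6, C1 and the methyl carbon.

C1-N9 is the new bond on the product side, and C1-O4 is lost. C1 passes from O4 to N9, carrying its phenyl ring. O4 and N9 are both joined to C6, the atom between them. O4-C6 rises to a double bond, and C6-N9 drops to a single bond.

The comparison is of electronic energies in the gas phase; only the level of the energy changes: the geometries are those of B3LYP-D3(BJ)/def2-SVP; each reaction energy is taken between the reactant and the product, each at its lowest located minimum. This step's reaction energy is -19.0 kcal/mol at B3LYP/def2-SVP and -22.4 kcal/mol at B3LYP-D3(BJ)/def2-SVP; that is a shift of -3.4 kcal/mol. Over 151 counted steps of this class, the median shift is -2.4 kcal/mol, with eight of ten between -3.4 kcal/mol and -1.7 kcal/mol; this step is among those counted and lies at the lower end of that span. Given a further step of the class, the estimate of the reaction energy at B3LYP-D3(BJ)/def2-SVP is the value at B3LYP/def2-SVP less 2.4 kcal/mol, give or take 1.0 kcal/mol, as far as that span reaches from the median; the margin is on the shift between the two levels alone, not on how accurate either level is. Worked on this step, -19.0 kcal/mol less 2.4 kcal/mol makes -21.4 kcal/mol; the calculation at B3LYP-D3(BJ)/def2-SVP has -22.4 kcal/mol; 1.0 kcal/mol apart, inside the margin.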